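In `CCOC(=O)[C:9]#[N+:3][O-:1].C[C:5]#[C:8]C>>CCOC(=O)[c:9]1[n:3][o:1][c:8](C)[c:5]1C`, the bonds that have to be made are C9-C5 and O1-C8. C9 carries the ester group and is drawn triple-bonded to N3, and N3 bears O1. C5 and C8 are the two carbons of the triple bond in `C[C:5]#[C:8]C`, each with a methyl group. No bond is drawn as broken outright: C9-N3, C5-C8 and N3-O1 remain, as bonds of the ring in `CCOC(=O)c1noc(C)c1C`. As drawn, from left to right, this step is a 1,3-dipolar cycloaddition of a nitrile oxide to an alkyne.

The saddle point and the minima on both sides were optimised at B3LYP-D3(BJ)/def2-SVP. At the saddle point the reacting atoms form a ring of five atoms. Every other level enters as a single point on these optimised structures. How high is the barrier at the level of the optimisation? What does each single point give for that barrier, and for the reaction energy?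

Energies are given in electronic energy at B3LYP-D3(BJ)/def2-SVP in the gas phase and a barrier is counted from the separated molecules, unless something else is named. For this step the calculation gives an 11.1 kcal/mol barrier at B3LYP-D3(BJ)/def2-SVP in the gas phase, in electronic energy, above the separated molecules. The first single point exchanges one basis set for another under the same functional name, and it yields a 9.0 kcal/mol barrier at B3LYP-D3(BJ)/6-31G(d)//B3LYP-D3(BJ)/def2-SVP in the gas phase, in electronic energy, above the separated molecules. A new functional name and a new basis set appear in the next single point, with a 16.3 kcal/mol barrier at M06-2X/6-311+G(d,p)//B3LYP-D3(BJ)/def2-SVP in the gas phase, in electronic energy, above the separated molecules. The third single point carries a 14.1 kcal/mol barrier at PBE0-D3(BJ)/def2-TZVP//B3LYP-D3(BJ)/def2-SVP in the gas phase, in electronic energy, above the separated molecules. The fourth carries a 15.6 kcal/mol barrier at ωB97M-V/def2-TZVP//B3LYP-D3(BJ)/def2-SVP in the gas phase, in electronic energy, above the separated molecules.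

Now the reaction energies, in the same order. The optimisation level has a reaction energy of -82.7 kcal/mol at B3LYP-D3(BJ)/def2-SVP in the gas phase, in electronic energy, between the separate, relaxed molecules of the two sides. The first single point has a reaction energy of -86.8 kcal/mol at B3LYP-D3(BJ)/6-31G(d)//B3LYP-D3(BJ)/def2-SVP in the gas phase, in electronic energy, between the separate, relaxed molecules of the two sides. The second has a reaction energy of -84.9 kcal/mol at M06-2X/6-311+G(d,p)//B3LYP-D3(BJ)/def2-SVP in the gas phase, in electronic energy, between the separate, relaxed molecules of the two sides. The third has a reaction energy of -86.3 kcal/mol at PBE0-D3(BJ)/def2-TZVP//B3LYP-D3(BJ)/def2-SVP in the gas phase, in electronic energy, between the separate, relaxed molecules of the two sides. The fourth has a reaction energy of -87.3 kcal/mol at ωB97M-V/def2-TZVP//B3LYP-D3(BJ)/def2-SVP in the gas phase, in electronic energy, between the separate, relaxed molecules of the two sides.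

How large is each shift of the barrier against the level of the optimisation, and in which direction? For the first single point, set against B3LYP-D3(BJ)/def2-SVP, B3LYP-D3(BJ)/6-31G(d)//B3LYP-D3(BJ)/def2-SVP lowers the barrier, counted from the separated molecules, by 2.1 kcal/mol; both barriers are in electronic energy in the gas phase. For the second, set against B3LYP-D3(BJ)/def2-SVP, M06-2X/6-311+G(d,p)//B3LYP-D3(BJ)/def2-SVP raises the barrier, counted from the separated molecules, by 5.2 kcal/mol; both barriers are in electronic energy in the gas phase. For the third, set against B3LYP-D3(BJ)/def2-SVP, PBE0-D3(BJ)/def2-TZVP//B3LYP-D3(BJ)/def2-SVP raises the barrier, counted from the separated molecules, by 3.0 kcal/mol; both barriers are in electronic energy in the gas phase. For the fourth, set against B3LYP-D3(BJ)/def2-SVP, ωB97M-V/def2-TZVP//B3LYP-D3(BJ)/def2-SVP raises the barrier, counted from the separated molecules, by 4.5 kcal/mol; both barriers are in electronic energy in the gas phase.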